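`N#CC[C:7]#[N+:3][S-:4].CC[C:5](C=O)=[CH2:9]`

Two bonds have to be made in this step, C7-C9 and S4-C5, and none is broken outright. The reaction as drawn is `N#CC[C:7]#[N+:3][S-:4].CC[C:5](C=O)=[CH2:9]>>CC[C@:5]1(C=O)[S:4][N:3]=[C:7](CC#N)[CH2:9]1`. C7-N3 drops to a double bond, and C9-C5 drops to a single bond. As drawn, from left to right, this step is a 1,3-dipolar cycloaddition of a nitrile sulfide to an alkene.

What does each molecule bring to the step? In `N#CC[C:7]#[N+:3][S-:4]` the reacting atoms form a chain, C7, N3, S4. C7 is triply bonded to N3, N3 bears the positive formal charge and S4 the negative one. C7 also carries a methylene group that ends in a cyano group, and none of the bonds of that cyano group stands among those that change. In `[CH2:9]=[C:5](C=O)CC` C5 and C9 share the double bond. C9 is a bare methylene end, while C5 carries an ethyl group and an aldehyde group.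

What do the two ends of the chain meet? C7 is joined to C9 and S4 is joined to C5, so a ring closes through S4, N3, C7, C9 and C5. The product as drawn is `CC[C@@:5]1(C=O)[CH2:9][C:7](CC#N)=[N:3][S:4]1`. The formal charges on N3 and S4 are gone from it, and C5 now holds sulfur, carbon C9, the ethyl group and the aldehyde group as its four neighbours.

Energies and bond orders enter from here on. Unless something else is named, an energy here is an electronic energy at B3LYP-D3(BJ)/def2-SVP in the gas phase, and a barrier is counted from the complex of the two partners. The bond orders are of Wiberg's kind, in the IAO basis.

Where on the path does the transition state lie? The transition state lies at 21% of the stretch of the path in which the bonds change. The atoms to watch are C7 with C9 and S4 with C5, the two pairs that have to end up bonded. 21% into the stretch of the path in which the bonds change, the electronic energy at B3LYP-D3(BJ)/def2-SVP in the gas phase stands at 8.6 kcal/mol above the complex of the two partners; C7-C9 is 2.27 Å long (bond order 0.24), S4-C5 is 2.99 Å long (0.13).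

How high is the barrier of this step? The calculation gives an 8.6 kcal/mol barrier in electronic energy above the complex of the two partners at B3LYP-D3(BJ)/def2-SVP in the gas phase. Beside it stands an 11.9 kcal/mol barrier in electronic energy above the complex of the two partners at ωB97M-V/def2-TZVP//B3LYP-D3(BJ)/def2-SVP in the gas phase.

Do the two new bonds change together or one after the other? Along the path C7-C9 changes before S4-C5. Where along the stretch does each change reach its midpoint? C7-C9 is half changed at 35% of the stretch of the path in which the bonds change, and S4-C5 is half changed at 53% of that stretch.

What is there to look at further along? The same two pairs of atoms are the ones to read again, C7 with C9 on one side of the ring and S4 with C5 on the other. 73% into the stretch of the path in which the bonds change, the electronic energy at B3LYP-D3(BJ)/def2-SVP in the gas phase stands at 19.4 kcal/mol below the complex of the two partners; C7-C9 is 1.54 Å long (bond order 0.95), S4-C5 is 2.46 Å long (0.61). The point at 73% of that stretch is not the path's end: its energy stands 20.8 kcal/mol above the minimum at the product end of the path. The step has a reaction energy of -40.2 kcal/mol in electronic energy between the minima at the two ends of the path at B3LYP-D3(BJ)/def2-SVP in the gas phase. B3LYP-D3(BJ)/def2-SVP puts this step's reaction energy too high: on the same geometries ωB97M-V/def2-TZVP gives -50.2 kcal/mol.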